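`CCC/[N:2]=[CH:9]/[C:6]1=[C:3]([CH3:7])CCC1`

I start with the drawing. A propyl group sits on N2. N2 is double-bonded to C9, which carries one hydrogen and is joined to C6. C6 is double-bonded to C3, and C3 carries the methyl group C7. H7 is one of the hydrogens of that methyl group. The carbon ring has five members. Now I write out the whole step: `CCC/[N:2]=[CH:9]/[C:6]1=[C:3]([CH3:7])CCC1>>CCC[NH:2]/[CH:9]=[C:6]1/CCC[C:3]1=[CH2:7]`. I read off the changes. H7-C7 breaks and H7-N2 forms. C7-C3 rises to a double bond, and so does C6-C9. C3-C6 drops to a single bond, and so does C9-N2. As drawn, from left to right, this step is a [1,5] sigmatropic shift of hydrogen from a methyl group, cis to the imine carbon and facing the lone pair of nitrogen, to the nitrogen of a 1-azadiene, giving a dienamine.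

From the structures alone, the forecaster reasoned that the migrating hydrogen had to bridge the two ends of an extended chain during the reorganisation of the pi system. It reasoned that nitrogen would accept the hydrogen more readily than a carbon end. It thought the ring would hold the chain in the needed geometry. On the reaction energy, the forecaster reasoned that trading the carbon-nitrogen double bond for a carbon-carbon one would cost energy. It expected the less substituted new double bond to add to that cost. It thought the longer conjugation would repay only part of it.

Now I need an energy. The level is ωB97M-V/def2-TZVP//B3LYP-D3(BJ)/def2-SVP in the gas phase, the energies are given in electronic energy and a barrier is counted from the reactant at its lowest located minimum, unless something else is named. How high is the climb? The calculation gives a 34.8 kcal/mol barrier in electronic energy above the reactant at its lowest located minimum at ωB97M-V/def2-TZVP//B3LYP-D3(BJ)/def2-SVP in the gas phase. The blind forecast of 32.0 kcal/mol for the barrier in electronic energy above the reactant at its lowest located minimum at ωB97M-V/def2-TZVP//B3LYP-D3(BJ)/def2-SVP in the gas phase proved 2.8 kcal/mol too low.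

Where does the count start? The reactant end of the path is a starting point of its own. That start gives a 31.6 kcal/mol barrier in electronic energy above the minimum at the reactant end of the path at ωB97M-V/def2-TZVP//B3LYP-D3(BJ)/def2-SVP in the gas phase.

I settle that and turn to the method. I hold the structures fixed and vary the level. One set of structures, the saddle point and the minima on both sides as optimised at B3LYP-D3(BJ)/def2-SVP, gives a barrier in electronic energy above the reactant at its lowest located minimum in the gas phase of 30.4 kcal/mol at B3LYP-D3(BJ)/def2-SVP, 34.3 kcal/mol at B3LYP-D3(BJ)/6-31G(d), 32.7 kcal/mol at B3LYP-D3(BJ)/def2-TZVP, 34.5 kcal/mol at M06-2X/def2-TZVP and 34.8 kcal/mol at ωB97M-V/def2-TZVP. I take the shifts one at a time. From B3LYP-D3(BJ)/def2-SVP to B3LYP-D3(BJ)/6-31G(d)//B3LYP-D3(BJ)/def2-SVP the barrier, counted from the reactant at its lowest located minimum, rises by 3.9 kcal/mol; both barriers are in electronic energy in the gas phase. Next, from B3LYP-D3(BJ)/def2-SVP to B3LYP-D3(BJ)/def2-TZVP//B3LYP-D3(BJ)/def2-SVP the barrier, counted from the reactant at its lowest located minimum, rises by 2.3 kcal/mol; both barriers are in electronic energy in the gas phase. Then, from B3LYP-D3(BJ)/def2-SVP to M06-2X/def2-TZVP//B3LYP-D3(BJ)/def2-SVP the barrier, counted from the reactant at its lowest located minimum, rises by 4.1 kcal/mol; both barriers are in electronic energy in the gas phase.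

Last, where does the step lead? The step has a reaction energy that comes to 8.6 kcal/mol in electronic energy between the reactant and the product, each at its lowest located minimum at ωB97M-V/def2-TZVP//B3LYP-D3(BJ)/def2-SVP in the gas phase. The blind forecast of 5.0 kcal/mol for the reaction energy in electronic energy between the reactant and the product, each at its lowest located minimum at ωB97M-V/def2-TZVP//B3LYP-D3(BJ)/def2-SVP in the gas phase proved 3.6 kcal/mol too low. The path has a reaction energy that comes to 5.7 kcal/mol in electronic energy between the minima at the two ends of the path at ωB97M-V/def2-TZVP//B3LYP-D3(BJ)/def2-SVP in the gas phase. The calculation also shows a reaction energy that comes to 4.9 kcal/mol in electronic energy between the minima at the two ends of the path at B3LYP-D3(BJ)/def2-SVP in the gas phase.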